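We start at the reactant end of the path, with every bond still as drawn: `CC(C)(O)[CH-:4]/[NH+:6]=[N:1]/C.[H][H]>>CC(C)(O)[CH2:4][NH:6][NH:1]C`. Let us read the left-hand side atom by atom. C4 carries one hydrogen and the formal negative charge. It is bonded to N6, which carries one hydrogen and the formal positive charge. N6 is double-bonded to N1, and N1 bears a methyl group. On its other side, C4 is joined to a carbon that holds two methyl groups and a hydroxyl group. The second partner is the hydrogen molecule, Ha-Hb.

Now the right-hand side. Hb stands on C4 and Ha stands on N1. So C4-Hb forms, N1-Ha forms, Ha-Hb breaks, and N6-N1 drops to a single bond. Two bonds form, one breaks, and the formal charges are gone from the drawing. The methyl groups and the hydroxyl group appear unchanged on both sides.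

Three things are open. How high is the climb from the complex of the two partners? Where on the path does the transition state lie? And do C4-Hb, N1-Ha and Ha-Hb change together or one after the other?

We fix our terms. Unless something else is named, an energy here is an electronic energy at B3LYP-D3(BJ)/def2-SVP in the gas phase, and a barrier is counted from the complex of the two partners. Likewise, bond orders are Wiberg bond orders in the IAO basis and charges are IAO charges.

Our first stop lies on the climb, and we look at three gaps: between C4 and Hb, between N1 and Ha, and inside the hydrogen molecule. In the calculation, at 23% of the stretch of the path in which the bonds change the electronic energy at B3LYP-D3(BJ)/def2-SVP in the gas phase is 15.6 kcal/mol above the complex of the two partners, with C4-Hb at 2.07 Å (bond order 0.10), N1-Ha at 1.81 Å (0.14), Ha-Hb at 0.80 Å (0.84).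

Next we go to the top of the climb and ask how high it is. The calculation finds a barrier of 21.1 kcal/mol in electronic energy above the complex of the two partners at B3LYP-D3(BJ)/def2-SVP in the gas phase. Beside it stands a barrier of 21.9 kcal/mol in electronic energy above the complex of the two partners at ωB97M-V/def2-TZVP//B3LYP-D3(BJ)/def2-SVP in the gas phase.

At this saddle point the reacting atoms C4, N6, N1, Ha and Hb form a ring of five atoms. Where does it lie on the path? The transition state comes at 54% of the stretch of the path in which the bonds change, and judged by how far the bond changes have come, the transition state is early. As for the course of the whole climb, the path runs in one stage.

Now the question of order. We take the bonds pair by pair: N1-Ha and C4-Hb are about equally far along at the transition state, and Ha-Hb and N1-Ha are about equally far along at the transition state. Then we trace each bond along the stretch: C4-Hb reaches half of its change at 65% of the stretch of the path in which the bonds change, N1-Ha reaches half of its change at 62% of that stretch, and Ha-Hb reaches half of its change at 60% of that stretch.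

We make one more stop on the far side of the saddle point and look at the same three gaps. For those gaps the calculation reports that at 75% of the stretch of the path in which the bonds change the electronic energy at B3LYP-D3(BJ)/def2-SVP in the gas phase is 11.3 kcal/mol above the complex of the two partners, with C4-Hb at 1.51 Å (bond order 0.63), N1-Ha at 1.27 Å (0.68), Ha-Hb at 1.22 Å (0.23). At 75% of that stretch the path is not yet at its end: the energy there lies 50.7 kcal/mol above the minimum at the product end of the path. The calculation also gives a reaction energy of -39.4 kcal/mol in electronic energy between the minima at the two ends of the path at B3LYP-D3(BJ)/def2-SVP in the gas phase. With the geometries unchanged, a better level, ωB97M-V/def2-TZVP, gives this step a reaction energy of -46.8 kcal/mol.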